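`C1CCC(/[CH:7]=[CH:4]\[CH2:1][O:3][C:8]#[N:6])C1>>C1CCC([C@@H:7]([N:6]=[C:8]=[O:3])[CH:4]=[CH2:1])C1`

`C[Si](C)(C)/[CH:7]=[CH:4]\[CH2:1][O:3][C:8]#[N:6]>>C[Si](C)(C)[C@@H:7]([CH:4]=[CH2:1])[N:6]=[C:8]=[O:3]`

Read from left to right, both reactions drawn here are of one class: each is a [3,3]-sigmatropic rearrangement of an allylic cyanate or thiocyanate to an isocyanate or isothiocyanate.

The single change between the two structures is the group on C7: the cyclopentyl member carries a saturated ring of five carbon atoms there, attached through one ring carbon, and the trimethylsilyl member carries a silicon atom with three methyl groups, attached through silicon. The rest of each reactant is identical. C7 is doubly bonded to C4, C4 is bonded to the methylene carbon C1, C1 to O3, and O3 to the cyano group, whose carbon C8 is triply bonded to N6. These atoms make an unbranched chain of six, running from C7 to N6. In both reactions N6-C7 forms between the two ends of that chain, and O3-C1 breaks at its centre. C4-C7 drops to a single bond and C1-C4 rises to a double bond; N6-C8 drops to a double bond and C8-O3 rises to a double bond. The varied group sits directly on C7, the atom at which the new bond to nitrogen forms, and its own bond to C7 stays intact as drawn. Each product is an isocyanate: C7 bears hydrogen, the varied group, the isocyanate nitrogen N6 and a vinyl group made of C4 and C1.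

The two barriers have one kind of zero: the reactant at its lowest located minimum; all barriers here come from one level, B3LYP-D3(BJ)/def2-SVP, in the gas phase; gaps of 1.0 kcal/mol or less are left uncalled; both kinds of energy are asked on one set of geometries, optimised at B3LYP-D3(BJ)/def2-SVP, with the harmonic frequencies from there; a free energy here means 298.15 K and an ideal gas at 1 atm for every molecule. In electronic energy one finds a barrier of 15.0 kcal/mol for the cyclopentyl member and of 14.3 kcal/mol for the trimethylsilyl member; at 0.7 kcal/mol apart the two are too close to call. The cyclopentyl member comes to a barrier of 15.3 kcal/mol in free energy, the trimethylsilyl member to one of 13.2 kcal/mol: the trimethylsilyl member has the lower one, by 2.1 kcal/mol. The change from electronic energy to free energy moves the cyclopentyl member's barrier by +0.3 kcal/mol and the trimethylsilyl member's by -1.1 kcal/mol; the gap between the two, counted as the trimethylsilyl member's barrier less the cyclopentyl member's, changes from -0.7 kcal/mol to -2.1 kcal/mol, by 1.4 kcal/mol. For the 206 pairs counted in this class, which 148 reactions make up, the sizes of the moves have these medians: 0.6 kcal/mol for a barrier, 0.4 kcal/mol for a gap; for eight of ten gaps the move is 1.1 kcal/mol or less; among the 141 pairs with a called gap in electronic energy the order is the same in free energy for 125, the other way round for none and too close to call for 16; this pair is one of those counted. As for a further pair of this class, take the gap in electronic energy as the estimate of the gap in free energy, usually to within 1.1 kcal/mol; a barrier by itself moves by 0.6 kcal/mol in the median, more than a gap (0.4 kcal/mol) but less than twice as far; these numbers are on the change of the kind of energy alone, not on how true the harmonic treatment is. For this pair the gap's move is 1.4 kcal/mol: beyond the 1.1 kcal/mol of eight in ten; and an order that cannot be called in electronic energy is called in free energy: the lower barrier is the trimethylsilyl member's.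

How often such an estimate holds was counted on some computed cases of the class; for further cases it may hold less often.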